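`c1coc([CH2:8]/[CH:1]=[CH:3]\[CH:4]=[CH:9]/[CH:11]=[CH2:10])c1>>c1coc(/[CH:8]=[CH:1]/[CH:3]=[CH:4]\[CH:9]=[CH:11]/[CH3:10])c1`

`Fc1ccc([CH2:8]/[CH:1]=[CH:3]\[CH:4]=[CH:9]/[CH:11]=[CH2:10])cc1>>Fc1ccc(/[CH:8]=[CH:1]/[CH:3]=[CH:4]\[CH:9]=[CH:11]/[CH3:10])cc1`

The pair shown is made of two reactions of a single class: from left to right as drawn, a [1,7]-sigmatropic hydrogen shift each time.

Both the 2-furyl member and the 4-fluorophenyl member are built on one open chain of seven carbons, running C8, C1, C3, C4, C9, C11, C10. Left-hand side: C8 is a saturated carbon carrying H8 and the ring, and C10 is a methylene end. Right-hand side: C8 is an alkene carbon carrying the ring, and C10 is a methyl end carrying the former H8. The right-hand side has the H8-C10 bond, which forms. C8-C1, C3-C4 and C9-C11 each rise to a double bond. The H8-C8 bond is gone from the right-hand side. C1-C3, C4-C9 and C11-C10 each drop to a single bond. All of this is common to both members.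

The one changed group is the ring on C8. In the 2-furyl member it is a five-membered ring with one oxygen, joined to C8 through the ring carbon next to that oxygen. In the 4-fluorophenyl member it is a benzene ring with fluorine on the ring carbon opposite the point of attachment. On both sides of each reaction, the group stands directly on C8, an atom whose bonds change.

What is compared throughout is the electronic reaction energy at B3LYP-D3(BJ)/def2-SVP; structures are not part of the comparison: reactants and products are the gas-phase ones in both media; right-hand side less left-hand side, taken between the reactant and the product, each at its lowest located minimum: that is either member's reaction energy; which member has the lower, that is the more negative, reaction energy is said only for differences above 1.0 kcal/mol.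

In the gas phase the 2-furyl member shows a reaction energy of -10.3 kcal/mol, the 4-fluorophenyl member one of -7.8 kcal/mol; the difference comes to 2.5 kcal/mol, and the lower value belongs to the 2-furyl member.

The 2-furyl member has a reaction energy of -10.3 kcal/mol in a conductor-like polarizable continuum model of toluene, the 4-fluorophenyl member one of -7.9 kcal/mol: the 2-furyl member is lower in reaction energy by 2.4 kcal/mol.

Run the 4-fluorophenyl member's reaction forwards and the 2-furyl member's backwards, on paper: the energy of that exchange is the 4-fluorophenyl member's reaction energy less the 2-furyl member's.

The shifts from the gas phase to the conductor-like model of toluene are 0.0 kcal/mol (the 2-furyl member) and -0.1 kcal/mol (the 4-fluorophenyl member); with its sign, the difference is +2.5 kcal/mol before and +2.4 kcal/mol after the change, 0.1 kcal/mol apart.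

For this class the count runs over 140 pairs, which draw on 63 reactions: the median sizes are 0.1 kcal/mol for the shift of a reaction energy and 0.1 kcal/mol for the change of a difference; in eight pairs out of ten the change stays at 0.3 kcal/mol or less; a lower member is named in the gas phase in 90 pairs; in the conductor-like model of toluene that member stays lower in 88, gives way in none, and the call is too close in 2; that count includes this pair.

Given a further pair from this class, take the difference in the conductor-like model of toluene to be its value in the gas phase: within 0.3 kcal/mol of that value eight times out of ten; the lower member stays the lower in 88 of 90 pairs that can be ranked; single reaction energies are shifted no more than differences in this class: 0.1 kcal/mol against 0.1 kcal/mol in the median; the accuracy of the continuum model is not what these counts test.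

The rule, applied to this pair, misses by 0.1 kcal/mol, within the 0.3 kcal/mol allowed; in the gas phase as in the conductor-like model of toluene, the lower reaction energy belongs to the 2-furyl member.

How often such an estimate holds was counted on some computed cases of the class; for further cases it may hold less often.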